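`C/[N:9]=[N+:2](\C)[N-:5]C(=O)C(F)F.C[C:1]#[CH:3]>>C[N:9]1[N:2](C)[N:5](C(=O)C(F)F)[CH:3]=[C:1]1C`

`C/[N:9]=[N+:2](\C)[N-:5]C(=O)C(F)F.CS[C:1]#[CH:3]>>CS[C:1]1=[CH:3][N:5](C(=O)C(F)F)[N:2](C)[N:9]1C`

The two reactions shown share their class: either one, taken from left to right as drawn, is a 1,3-dipolar cycloaddition of an azimine to an alkyne.

The single change between the two structures lies on C1: the methyl member carries a methyl group on this alkyne carbon, the methylthio member a methylthio group, attached through its sulfur atom. In each member the left-hand side holds two separate molecules. One is the azimine, an open chain of three nitrogen atoms, N9, N2 and N5, with a methyl group on N9, a methyl group on N2 and a difluoroacetyl group on N5; N9 is double-bonded to N2, N2 bears a formal positive charge and N5 a formal negative charge. The other is the terminal alkyne, with C1 triply bonded to C3. The right-hand side of each member is one molecule, a five-membered ring of N9, N2, N5, C3 and C1, and neither formal charge remains in it. The new bonds are N9-C1 and N5-C3, which close the ring. N9-N2 drops to a single bond and C1-C3 drops to a double bond; no pair of atoms bonded on the left-hand side is parted on the right-hand side. The varied group stands directly on C1, an atom whose bonds change: on the left-hand side on the alkyne carbon, on the right-hand side on the ring carbon that carries the new bond to N9 and the double bond to C3.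

Reactants and products keep their gas-phase structures, and the solvent model is applied to these in a single-point calculation; both reaction energies are defined alike: the difference between the separate, relaxed molecules of the two sides, with the left-hand side subtracted; lower means more negative or less positive, and a lower member is named only where the two differ by more than 1.0 kcal/mol; only the medium changes; the reaction energies stay electronic and at B3LYP-D3(BJ)/def2-SVP. The methyl member has a reaction energy of -62.0 kcal/mol in the gas phase, the methylthio member one of -68.2 kcal/mol; the two differ by 6.2 kcal/mol, with the methylthio member the lower. In a conductor-like polarizable continuum model of toluene the methyl member shows a reaction energy of -58.4 kcal/mol, the methylthio member one of -63.0 kcal/mol, so that the methylthio member lies 4.6 kcal/mol lower. Run the methylthio member's reaction forwards and the methyl member's backwards, on paper: the energy of that exchange is the methylthio member's reaction energy less the methyl member's. Between the gas phase and the conductor-like model of toluene the shifts in reaction energy are +3.6 kcal/mol for the methyl member, +5.2 kcal/mol for the methylthio member; with its sign, the difference is -6.2 kcal/mol before and -4.6 kcal/mol after the change, 1.6 kcal/mol apart. From 377 reactions of this class 570 pairs were formed and counted: by size, reaction energies shift by 3.7 kcal/mol in the median and differences change by 0.8 kcal/mol; eight in ten differences change by no more than 1.7 kcal/mol; for the 447 pairs that can be ranked in the gas phase, the ranking in the conductor-like model of toluene is the same in 423, reversed in none and too close to call in 24; this pair was itself counted. Given a further pair from this class, the difference in the conductor-like model of toluene can be put equal to the one in the gas phase, a rule that is off by 1.7 kcal/mol or less eight times out of ten; of the 447 ranked pairs the ranking survives in 423; one reaction energy alone shifts by 3.7 kcal/mol in the median, at least double the 0.8 kcal/mol of a difference; agreement between the two settings is counted; the accuracy of the continuum model is a separate matter. Carried over unchanged, this pair's difference would be off by 1.6 kcal/mol, within the 1.7 kcal/mol allowed; the methylthio member stays the lower member, in the gas phase and in the conductor-like model of toluene.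

How often such an estimate holds was counted on some computed cases of the class; for further cases it may hold less often.

With the geometries unchanged, a better level, ωB97M-V/def2-TZVP, gives gas-phase reaction energies of -59.0 kcal/mol for the methyl member and -64.5 kcal/mol for the methylthio member.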